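Question: how does the acetyl group of `C[C:3](=O)[C:1](=O)[C:7](N)=[O:8]` pass from carbon to oxygen to give `CC(=O)OC(N)=C=O`, what does the transition state look like, and how high is the barrier?

On seeing the structures, the forecaster thought of an acetyl group that wanders from a carbon to an oxygen two atoms away. The drawn structures set the frame. C3, the acetyl carbon, is bonded to the central carbonyl carbon C1 in the reactant. In the product it is bonded to O8, the oxygen of the amide group. C1-C3 breaks and C3-O8 forms. C7, which carries the amino group, lies between C1 and O8. The reacting atoms C3, C1, C7 and O8 close a ring of four atoms at the transition state.

The forecaster reasoned that the acetyl carbon could use a lobe of its own in the ring, and it thought that the small ring would still make the atoms pivot a long way. The forecaster judged the exchange to be unfavourable in energy. It reasoned that a carbon-oxygen bond in place of a carbon-carbon bond should help, but it thought that the ketene and the lost stabilisation of the amide would outweigh this. The product was expected to lie above the reactant, so the saddle point should be late. The forecaster pictured C1-C3 as already stretched there, and it pictured C3-O8 as formed in good part. For the barrier, the forecaster argued that acyl shifts over four atoms should cost more than ordinary pericyclic steps. It thought that the amino group on C7 would make O8 a better nucleophile toward C3, so the barrier should come out somewhat reduced.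

Now the calculation, geometry to begin with. The optimised saddle point has a single imaginary frequency of 491i cm-1, and the path has a single stage. The forming bond appears as C3-O8 measuring 1.58 Å at the transition state, against C3-O8 measuring 1.38 Å at the product end of the path. For this distance, the blind forecast of 1.80 Å for C3-O8 at the transition state is 0.22 Å longer than the calculated value. The breaking bond starts as C1-C3 measuring 1.54 Å at the reactant end of the path and is found as C1-C3 measuring 2.34 Å at the transition state. The forecast of 2.05 Å for C1-C3 is 0.29 Å shorter than the calculated value.

How far have the two bonds come? A word on definitions: bond orders are Wiberg bond orders in the IAO basis and charges are IAO charges, at B3LYP-D3(BJ)/def2-SVP. By this count C3-O8 has made 63% of its change in bond order at the transition state, and C1-C3 has made 78% of its change in bond order. In the computed structure, on average the two forming and breaking bonds stand at 71% of their change in bond order. On the place of the saddle point along the path, the blind forecast that the transition state would be late holds: the saddle point is late.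

The energy remains. By convention, barriers are counted from the minimum at the reactant end of the path; unless something else is named they are given in electronic energy, in the gas phase, at M06-2X/def2-TZVP//B3LYP-D3(BJ)/def2-SVP. The two ends of the path are separated by a reaction energy of 27.3 kcal/mol in electronic energy between the minima at the two ends of the path at M06-2X/def2-TZVP//B3LYP-D3(BJ)/def2-SVP in the gas phase. The climb to the four-atom ring is a barrier in electronic energy above the minimum at the reactant end of the path at M06-2X/def2-TZVP//B3LYP-D3(BJ)/def2-SVP in the gas phase that comes to 62.7 kcal/mol. Regarding the height, the blind forecast of 45.0 kcal/mol for the barrier in electronic energy above the minimum at the reactant end of the path at M06-2X/def2-TZVP//B3LYP-D3(BJ)/def2-SVP in the gas phase lies 17.7 kcal/mol under the calculated value.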